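The structures first: `Cl[C:9](/[CH:10]=[CH:8]\[CH:1]=[CH:6]/[CH3:11])=[CH:2]\Cl>>Cl/[C:9](=[CH:10]/[CH:8]=[CH:1]\[CH:6]=[CH2:11])[CH2:2]Cl`. The forecaster thought of a hydrogen migrating along the conjugated chain. What do the drawings themselves say? H11 is bonded to the methyl carbon C11 on the left and to C2 on the right, so the H11-C11 bond breaks and the H11-C2 bond forms. Between those two ends run C6, C1, C8, C10 and C9. C11-C6, C1-C8 and C10-C9 each rise to a double bond, while C6-C1, C8-C10 and C9-C2 each drop to a single bond. Chlorine stands on C9 and on C2 on both sides.

The step drawn here, read from left to right, is a [1,7]-sigmatropic hydrogen shift.

What would such a step cost? The forecaster reasoned that a cyclic, highly delocalized array would deliver the hydrogen for much less than a plain homolysis of a carbon-hydrogen bond. It reasoned that a helical twist of the chain would sacrifice some conjugation and that the methyl carbon-hydrogen bond would be fairly strong. The forecaster judged that these points should fix the barrier. Where should the transition state lie? The forecaster judged that the two sides should be close in energy, and it reasoned that this would keep the transition state near the midpoint. And the hydrogen? The forecaster expected H11 to be placed nearly symmetrically between C11 and C2 with H11-C11 a little shorter than H11-C2 and both stretched beyond a normal carbon-hydrogen bond.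

Does the calculation find a saddle point for this shift? The optimised structure has a single imaginary frequency of 1443i cm-1.

What has to be known next is where H11 stands. Take the bond that breaks: the calculation has an H11-C11 distance of 1.10 Å at the reactant end of the path, then an H11-C11 distance of 1.37 Å at the transition state. The forecast of 1.40 Å for H11-C11 came out 0.03 Å too long, which counts as a hit. The bond that forms comes next, with an H11-C2 distance of 1.10 Å at the product end of the path and an H11-C2 distance of 1.35 Å at the transition state. The forecast of 1.43 Å for H11-C2 came out 0.08 Å too long, which counts as a hit. H11-C2 at the transition state, 1.35 Å, and H11-C11, 1.37 Å, are about the same.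

Lengths alone leave open how far each bond has come, and for that a measure is needed. By bond order is meant the Wiberg bond order in the IAO basis, by charge the IAO charge, at B3LYP-D3(BJ)/def2-SVP. The two bonds at the migrating atom show an H11-C11 bond order of 0.44 at the transition state and an H11-C2 bond order of 0.46. H11-C11 has covered 53% of the way to its product bond order, and H11-C2 has covered 50% of the way to its product bond order. The two forming and breaking bonds have made 51% of their change in bond order on average. The blind forecast that the transition state would be central holds: the transition state is central. At the transition state, H11-C11 and H11-C2 are about equally far along. H11-C2 makes up 50% of the stretching of the two forming and breaking bonds in the imaginary mode, and H11-C11 makes up 50% of the stretching of the two forming and breaking bonds in the imaginary mode. Along the path the bonds change in one stage.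

What of the carbon chain between the two ends? The three bonds drawn to become double show a C11-C6 bond order of 1.38 at the transition state, a C1-C8 bond order of 1.42 and a C10-C9 bond order of 1.42. The three bonds drawn to become single show a C6-C1 bond order of 1.44, a C8-C10 bond order of 1.41 and a C9-C2 bond order of 1.29.

Does charge travel with the hydrogen? The migrating atom carries 0.15 e on H11 at the reactant end of the path, then 0.17 e on H11 at the transition state. The carbon it leaves carries -0.39 e on C11 at the reactant end of the path, then -0.34 e on C11 at the transition state. The carbon it reaches carries -0.17 e on C2 at the reactant end of the path, then -0.21 e on C2 at the transition state.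

One question remains: how high is the climb? Barriers are counted from the reactant at its lowest located minimum; unless something else is named they are given in electronic energy, in the gas phase, at ωB97M-V/def2-TZVP//B3LYP-D3(BJ)/def2-SVP. The overall step comes to a -1.1 kcal/mol reaction energy in electronic energy between the separate, relaxed molecules of the two sides at ωB97M-V/def2-TZVP//B3LYP-D3(BJ)/def2-SVP in the gas phase. The climb itself comes to a 28.7 kcal/mol barrier in electronic energy above the reactant at its lowest located minimum at ωB97M-V/def2-TZVP//B3LYP-D3(BJ)/def2-SVP in the gas phase. The blind forecast of 28.0 kcal/mol for the barrier in electronic energy above the reactant at its lowest located minimum at ωB97M-V/def2-TZVP//B3LYP-D3(BJ)/def2-SVP in the gas phase came out 0.7 kcal/mol too low, which counts as a hit.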